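In `[CH:7]#[C:1][C@@H:3]([O:2][S:4]C)c1ccc(F)cc1` the sulfur S4 carries a methyl group and is bonded to O2. O2 is bonded in turn to C3, which bears a hydrogen, a para-fluorophenyl ring and the alkyne carbon C1. C1 is triply bonded to C7, the terminal carbon with its one hydrogen. The fluorine sits on the ring para to C3. In `C[S@@:4](=[O:2])[CH:7]=[C:1]=[CH:3]c1ccc(F)cc1` the sulfur carries the methyl group, O2 and C7, and the aryl ring is still on C3. The three carbons keep their sequence C3, C1, C7. What moves is the sulfur-oxygen unit, from C3 at one end of that chain to C7 at the other.

Between the two drawings, C7-S4 forms and C3-O2 breaks. C1-C3 rises to a double bond, O2-S4 rises to a double bond, and C7-C1 drops to a double bond. The reacting atoms S4, O2, C3, C1 and C7 form a ring of five atoms at the transition state: three carbons, one oxygen and one sulfur.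

As drawn, from left to right, this step is a [2,3]-sigmatropic rearrangement of a propargylic sulfenate to an allenyl sulfoxide.

A forecast from the structures alone would run as follows. The forecaster reasoned that the five atoms should shift in one concerted stage. One would expect the sulfur lone pair to attack C7, and the forecaster thought that terminal carbon accessible. The forecaster argued that the aryl ring on C3 should ease the barrier by delocalising positive charge there. The forecaster reasoned that C3-O2 should change before C7-S4 because the leaving bond would be polar and the forming bond would go to a soft sulfur. The forecaster expected the sulfoxide to be a strong driving force, and it reasoned that the transition state should be early.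

Two conventions apply to all that comes next. Barriers are counted from the minimum at the reactant end of the path; unless something else is named they are given in electronic energy, in the gas phase, at B3LYP-D3(BJ)/def2-SVP. The charges are IAO charges and the bond orders are of Wiberg's kind, in the IAO basis.

How many stages does the path have? The blind forecast that the path would run in one stage holds: the path runs in one stage.

Where along the stretch does the transition state stand? The transition state lies at 32% of the stretch of the path in which the bonds change. As to the character of that saddle point, the blind forecast that the transition state would be early does not hold: judged by how far the bond changes have come, the transition state is central.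

The next question is the height of the climb. The calculation finds a barrier of 18.3 kcal/mol in electronic energy above the minimum at the reactant end of the path at B3LYP-D3(BJ)/def2-SVP in the gas phase for this saddle point. It also yields a barrier of 22.3 kcal/mol in electronic energy above the minimum at the reactant end of the path at ωB97M-V/def2-TZVP//B3LYP-D3(BJ)/def2-SVP in the gas phase. On the height itself: the blind forecast of 17.0 kcal/mol for the barrier in electronic energy above the minimum at the reactant end of the path at B3LYP-D3(BJ)/def2-SVP in the gas phase lies 1.3 kcal/mol under the calculated value and counts as a hit.

Do the two bonds change together or one after the other? C3-O2 is half changed at 31% of the stretch of the path in which the bonds change, and C7-S4 is half changed at 45% of that stretch. C3-O2 is further along than C7-S4 at the transition state. The blind forecast that C3-O2 would change before C7-S4 along the path has the numbers leaning in its favour: they put C3-O2 ahead, though not by enough on every measure for a firm call.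

Past the saddle point, the atoms to watch are still the same two pairs, S4 with C7 and C3 with O2. At 50% of the stretch of the path in which the bonds change the electronic energy at B3LYP-D3(BJ)/def2-SVP in the gas phase is 16.0 kcal/mol above the minimum at the reactant end of the path, with C7-S4 at 2.28 Å (bond order 0.46), C3-O2 at 2.17 Å (0.24).

Next in view is the close of the stretch, where those two pairs are read once more. At 100% of that stretch the energy is 6.1 kcal/mol, with C7-S4 at 1.89 Å (bond order 0.75), C3-O2 at 2.78 Å (0.04).

At 100% of that stretch the path is not yet at its end: the energy there lies 3.8 kcal/mol above the minimum at the product end of the path. The step comes out with a 2.3 kcal/mol reaction energy in electronic energy between the minima at the two ends of the path at B3LYP-D3(BJ)/def2-SVP in the gas phase. Oxidised sulfur needs a larger basis than def2-SVP. For steps of this kind the more reliable ωB97M-V/def2-TZVP puts the reaction energy about 8 kcal/mol lower than B3LYP-D3(BJ)/def2-SVP does, which would make it about -6 kcal/mol for this step. In electronic energy the step is therefore downhill, not uphill.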